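How much does the barrier of this step depend on the level of theory?

Begin with the two molecules as drawn. In `O=[C:4]=[CH:2]Br` a bromine atom and a hydrogen atom sit on C2, and C2 is doubly bonded to C4, which carries a doubly bonded oxygen. In `FC(F)(F)C=[C:9]=[O:1]` C9 is doubly bonded to O1, and the carbon next to C9 bears the trifluoromethyl group. Written out with its labels, the step is `O=[C:4]=[CH:2]Br.FC(F)(F)C=[C:9]=[O:1]>>O=[C:4]1[C@H:2](Br)/[C:9](=C/C(F)(F)F)[O:1]1`. As drawn, from left to right, this step is a [2+2] cycloaddition of two ketenes to a 4-alkylidene beta-lactone (the diketene type). The new bond C2-C9 forms, and C4-O1 closes the ring, so two bonds form. C2-C4 drops to a single bond, and C9-O1 drops to a single bond. The bromine atom stays on C2. The drawn product holds a four-membered ring.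

The saddle point and the minima on both sides were optimised at B3LYP-D3(BJ)/def2-SVP in the gas phase, and every other level here is a single point on those geometries. So three questions are open. How far does each other level stand from the geometry's own? How high is the barrier at each of them? And what becomes of the reaction energy?

Unless something else is named, an energy here is an electronic energy at B3LYP-D3(BJ)/def2-SVP in the gas phase, and a barrier is counted from the separated molecules. Take the four other levels in turn, starting with the shifts. Going from B3LYP-D3(BJ)/def2-SVP to B3LYP/6-31G(d)//B3LYP-D3(BJ)/def2-SVP, in electronic energy in the gas phase, raises the barrier, counted from the separated molecules, by 3.7 kcal/mol. With the functional of the geometry's level kept and the basis set changed, going from B3LYP-D3(BJ)/def2-SVP to B3LYP-D3(BJ)/def2-TZVP//B3LYP-D3(BJ)/def2-SVP, in electronic energy in the gas phase, moves the barrier, counted from the separated molecules, by 0.7 kcal/mol, which counts as about the same. With a different functional on that basis set, going from B3LYP-D3(BJ)/def2-SVP to M06-2X/def2-TZVP//B3LYP-D3(BJ)/def2-SVP, in electronic energy in the gas phase, raises the barrier, counted from the separated molecules, by 2.6 kcal/mol. With another functional again, on the basis set of the geometry's own level, going from B3LYP-D3(BJ)/def2-SVP to PBE0-D3(BJ)/def2-SVP//B3LYP-D3(BJ)/def2-SVP, in electronic energy in the gas phase, lowers the barrier, counted from the separated molecules, by 1.9 kcal/mol.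

Now the barriers themselves, in the same order of levels. On the geometries optimised at B3LYP-D3(BJ)/def2-SVP, the saddle point's and those of the minima on both sides, the barrier in electronic energy above the separated molecules in the gas phase comes to 14.3 kcal/mol at B3LYP-D3(BJ)/def2-SVP, 18.0 kcal/mol at B3LYP/6-31G(d), 15.0 kcal/mol at B3LYP-D3(BJ)/def2-TZVP, 16.8 kcal/mol at M06-2X/def2-TZVP and 12.4 kcal/mol at PBE0-D3(BJ)/def2-SVP.

The last question concerns the two sides of the step, the separate ketenes and the ring product. The geometry's own level yields a reaction energy of -28.9 kcal/mol in electronic energy between the separate, relaxed molecules of the two sides at B3LYP-D3(BJ)/def2-SVP in the gas phase. Beside it stands a reaction energy of -27.0 kcal/mol in electronic energy between the separate, relaxed molecules of the two sides at B3LYP/6-31G(d)//B3LYP-D3(BJ)/def2-SVP in the gas phase. Next comes a reaction energy of -23.2 kcal/mol in electronic energy between the separate, relaxed molecules of the two sides at B3LYP-D3(BJ)/def2-TZVP//B3LYP-D3(BJ)/def2-SVP in the gas phase. The list closes with a reaction energy of -27.3 kcal/mol in electronic energy between the separate, relaxed molecules of the two sides at M06-2X/def2-TZVP//B3LYP-D3(BJ)/def2-SVP in the gas phase and a reaction energy of -36.1 kcal/mol in electronic energy between the separate, relaxed molecules of the two sides at PBE0-D3(BJ)/def2-SVP//B3LYP-D3(BJ)/def2-SVP in the gas phase.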